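`CC(C)/[CH:9]=[S+:7]/[O-:5].C[C:3]#[C:6]c1cccnc1`

The bonds to make are C9-C3 and O5-C6, and the two molecules that carry those four atoms react like this: `CC(C)/[CH:9]=[S+:7]/[O-:5].C[C:3]#[C:6]c1cccnc1>>CC(C)[C@H:9]1[S:7][O:5][C:6](c2cccnc2)=[C:3]1C`. The step drawn here, read from left to right, is a 1,3-dipolar cycloaddition of a sulfine (a thiocarbonyl oxide) to an alkyne. This sulfine has two forms, and this step starts from the one with the larger group on carbon across from the oxygen; its barrier and reaction energy count from that form alone. The sulfine is `CC(C)/[CH:9]=[S+:7]/[O-:5]`. Its carbon, C9, bears one hydrogen and an isopropyl group and is double-bonded to S7. S7 carries a formal positive charge and a singly bonded O5, and O5 carries a formal negative charge. That gives a chain of three atoms, C9, S7 and O5, with a carbon at one end and an oxygen at the other. The alkyne is `C[C:3]#[C:6]c1cccnc1`. Its triple bond runs between C3 and C6. C3 bears a methyl group. C6 bears a pyridine ring, joined through the ring carbon next but one to the ring nitrogen. Each end of the chain has its own alkyne carbon to bond to: C9 joins C3, the carbon with the methyl group, and O5 joins C6, the carbon with the pyridine ring. The C9-S7 bond drops to a single bond, and C3-C6 goes from triple to double. The product is a five-membered ring of C9, S7, O5, C6 and C3 with no formal charges left. C9 is now a stereocentre, holding its hydrogen, the isopropyl group, S7 and C3, and S7 has single bonds to C9 and O5. Electronic energies in the gas phase, barriers from the complex of the two partners; both levels on geometries from B3LYP-D3(BJ)/def2-SVP. 23.7 kcal/mol at B3LYP/def2-SVP, 20.6 kcal/mol at B3LYP-D3(BJ)/def2-SVP: this step's barrier moves by -3.1 kcal/mol between the two. In its class, 50 steps computed alike, the same change comes to -2.9 kcal/mol in the median and to between -4.0 kcal/mol and -1.4 kcal/mol in eight of ten: this step lies inside that span. Take the barrier at B3LYP/def2-SVP of a next step computed alike and add the median of its class; the barrier at B3LYP-D3(BJ)/def2-SVP should lie within 1.5 kcal/mol of that: the sum lay that near in eight of ten or more of the steps counted. Taken as it is, this step's barrier at B3LYP/def2-SVP misses the one at B3LYP-D3(BJ)/def2-SVP by 3.1 kcal/mol; the sum with the median, 20.8 kcal/mol, is 0.2 kcal/mol off, within the allowance. This step is one of the 50 steps counted.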